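Start at the reactant end of the path, before any bond has started to change, with the left side of this reaction: `COC(OC)[C:7]1=[C:1](C(F)(F)F)[C@@H:6]2CC[C@H:9]1[C:8]2=[O:2]>>COC(OC)[C:7]1=[CH:9]CC[CH:6]=[C:1]1C(F)(F)F.[C-:8]#[O+:2]`. As drawn, from left to right, this step is a cheletropic loss of carbon monoxide from a cyclic ketone to a diene.

The ketone on the left is a bridged bicycle. Its six-membered ring runs from C7 to C1, on to C6, through two methylene groups in a row to C9, and back to C7. That ring holds one carbon-carbon double bond, the one between C1 and C7. Across the ring, C6 and C9 are linked by a bridge of a single atom, the carbonyl carbon C8, which carries the oxygen O2. C8 has no other substituent: its two remaining bonds go to C6 and C9. Counted through C8, the skeleton also holds two five-membered rings, one running through C1 and C7, the other through the two methylene groups.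

Now the groups on these carbons. C1 carries a trifluoromethyl group. C7 carries a dimethoxymethyl group, a carbon with one hydrogen and two methoxy groups on it. C6 and C9 each carry one hydrogen. C6 stands next to the trifluoromethyl-bearing C1, and C9 stands next to the C7 that holds the dimethoxymethyl group, so the two ends of the bridge have different neighbours as drawn.

Two bonds break: C6-C8 and C9-C8, the two that hold the bridge in place. No new bond joins atoms that were apart in the ketone. Everything else is a change of bond order among atoms already bonded. C6-C1 rises to a double bond. C7-C9 rises to a double bond. C1-C7 drops to a single bond. C8-O2 rises to a triple bond, and these two atoms leave as carbon monoxide, `[C-]#[O+]`.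

What stays behind is the six-membered ring, now the diene `COC(OC)[C:7]1=[CH:9]CC[CH:6]=[C:1]1C(F)(F)F`. Its two double bonds are joined through the single bond C1-C7, with the trifluoromethyl group still on C1 and the dimethoxymethyl group still on C7. C6 and C9 are the ends of the diene, each with its one hydrogen, and the two methylene groups close the ring between them.

Counted from the minimum at the reactant end of the path, the energies are electronic, at B3LYP-D3(BJ)/def2-SVP in the gas phase; how far a bond has come is measured by the share made of its change in Wiberg bond order from end to end of the path. 34.2 kcal/mol is the barrier, +6.6 kcal/mol the reaction energy. The saddle point has C6-C8 at 2.10 Å (bond order 0.40) and C9-C8 at 2.10 Å (bond order 0.39). At the saddle point the two breaking bonds have come 57% of their way on the mean; its class, 333 steps computed alike, has a median of 58%, with eight of ten from 56% to 60%: this step lies at the lower edge of that span, within a point of its end. Halved at the median of their reaction energies, +28.4 kcal/mol, these steps show a median of 57% at the saddle points of the less uphill half and of 58% in the other half: within a point of each other: in this class the two halves do not part; this step is of the less uphill half. Beside two other classes computed alike, from the most downhill on, each with its median reaction energy and the median of how far the bonds have come at its saddle points: 223 steps of the kind a 1,3-dipolar cycloaddition of a nitrone to an alkyne: -43.3 kcal/mol, 31%; 299 steps of the kind a 1,3-dipolar cycloaddition of a sulfine (a thiocarbonyl oxide) to an alkene: -30.6 kcal/mol, 37%; this step's own class, 333 steps: +28.4 kcal/mol, 58%. Eight of ten or more of the steps of this step's class keep within 2 points of its median; allow for as much on a next step of the class. At the more reliable ωB97M-V/def2-TZVP the median reaction energy for the 1,3-dipolar cycloaddition of a sulfine to an alkene would be about -27 kcal/mol in place of -30.6 kcal/mol.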